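I begin with the drawing: `[N-:1]=[N+:9]=[O:7].C1C[CH:3]=[C:4](C2OCCO2)C1>>C1C[C@H:3]2[N:1]=[N:9][O:7][C@@:4]2(C2OCCO2)C1`. C4 carries the cyclic acetal group and sits in a five-membered carbon ring. C3, its partner across the double bond, carries one hydrogen. In the other molecule, N1 and O7 are the two ends, and N9 stands in the middle. O7-C4 forms. N1-C3 forms. C4-C3 drops to a single bond, and so does O7-N9. A five-membered ring closes through C3, N1, N9, O7 and C4. As drawn, from left to right, this step is a 1,3-dipolar cycloaddition of nitrous oxide to an alkene.

How high should the climb be? The forecaster reasoned that nitrous oxide would be a weak dipole, very stable and poorly matched with a simple alkene. It reasoned that the dipole would have to bend out of linearity. It expected that distortion to cost a lot of energy before any bonding came back. The forecaster thought the acetal group on C4 would help only a little. For the reaction energy, the forecaster reasoned that two new sigma bonds would replace two pi bonds. It thought the product would be a weak heterocycle with a fragile nitrogen-oxygen single bond. It expected an exothermic step on those terms.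

Now I need a number. For this text, here the level is ωB97M-V/def2-TZVP//B3LYP-D3(BJ)/def2-SVP in the gas phase, energies are told in electronic energy and a barrier is measured from the separated molecules, save where something else is named. I start from the bare saddle point and write down a 25.8 kcal/mol barrier at ωB97M-V/def2-TZVP//B3LYP-D3(BJ)/def2-SVP in the gas phase, in electronic energy, above the separated molecules. The blind forecast of 29.0 kcal/mol for the barrier in electronic energy above the separated molecules at ωB97M-V/def2-TZVP//B3LYP-D3(BJ)/def2-SVP in the gas phase lies 3.2 kcal/mol over the calculated value.

Next I go through the kinds of energy, one at a time. With zero-point energy included, I have a 26.6 kcal/mol barrier at ωB97M-V/def2-TZVP//B3LYP-D3(BJ)/def2-SVP in the gas phase, in electronic energy with zero-point energy, above the separated molecules. Enthalpy comes next, and I note a 25.8 kcal/mol barrier at ωB97M-V/def2-TZVP//B3LYP-D3(BJ)/def2-SVP in the gas phase, in enthalpy, above the separated molecules.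

The free energy of activation is the Gibbs energy of the saddle point minus that of the separated reactants, at a chosen temperature and standard state. The harmonic treatment gives me a 38.1 kcal/mol barrier at ωB97M-V/def2-TZVP//B3LYP-D3(BJ)/def2-SVP in the gas phase, in free energy (harmonic, 1 atm), above the separated molecules. Treating the low modes after Grimme, I get a 38.2 kcal/mol barrier at ωB97M-V/def2-TZVP//B3LYP-D3(BJ)/def2-SVP in the gas phase, in free energy (low modes after Grimme, 1 atm), above the separated molecules. The standard state is my last switch. Harmonic again, I reach a 36.2 kcal/mol barrier at ωB97M-V/def2-TZVP//B3LYP-D3(BJ)/def2-SVP in the gas phase, in free energy (harmonic, 1 M), above the separated molecules. With Grimme's low modes I reach a 36.3 kcal/mol barrier at ωB97M-V/def2-TZVP//B3LYP-D3(BJ)/def2-SVP in the gas phase, in free energy (low modes after Grimme, 1 M), above the separated molecules.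

Now I keep the structures and change the level. One set of structures, the saddle point and the minima on both sides as optimised at B3LYP-D3(BJ)/def2-SVP, gives a barrier in electronic energy above the separated molecules in the gas phase of 20.0 kcal/mol at B3LYP-D3(BJ)/def2-SVP, 24.5 kcal/mol at B3LYP/6-31G(d), 24.0 kcal/mol at PBE0-D3(BJ)/def2-TZVP, 24.7 kcal/mol at ωB97X-D/def2-SVP and 25.8 kcal/mol at ωB97M-V/def2-TZVP. I take each one against the level of the geometry. Set against B3LYP-D3(BJ)/def2-SVP, B3LYP/6-31G(d)//B3LYP-D3(BJ)/def2-SVP raises the barrier, counted from the separated molecules, by 4.5 kcal/mol; both barriers are in electronic energy in the gas phase. I go on to the next. Set against B3LYP-D3(BJ)/def2-SVP, PBE0-D3(BJ)/def2-TZVP//B3LYP-D3(BJ)/def2-SVP raises the barrier, counted from the separated molecules, by 4.0 kcal/mol; both barriers are in electronic energy in the gas phase. One comparison remains. Set against B3LYP-D3(BJ)/def2-SVP, ωB97X-D/def2-SVP//B3LYP-D3(BJ)/def2-SVP raises the barrier, counted from the separated molecules, by 4.7 kcal/mol; both barriers are in electronic energy in the gas phase.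

Where does the step lead? I write down a -18.7 kcal/mol reaction energy at ωB97M-V/def2-TZVP//B3LYP-D3(BJ)/def2-SVP in the gas phase, in electronic energy, between the separate, relaxed molecules of the two sides. The blind forecast of -22.0 kcal/mol for the reaction energy in electronic energy between the separate, relaxed molecules of the two sides at ωB97M-V/def2-TZVP//B3LYP-D3(BJ)/def2-SVP in the gas phase lies 3.3 kcal/mol under the calculated value. The path ends at a -14.7 kcal/mol reaction energy at ωB97M-V/def2-TZVP//B3LYP-D3(BJ)/def2-SVP in the gas phase, in electronic energy, between the minima at the two ends of the path. The geometry's own level has a -8.8 kcal/mol reaction energy at B3LYP-D3(BJ)/def2-SVP in the gas phase, in electronic energy, between the minima at the two ends of the path.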